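`CC(C)/[CH:9]=[S+:4]/[O-:7].C/[CH:2]=[CH:6]/C(F)(F)F>>CC(C)[C@H:9]1[S:4][O:7][C@H:6](C(F)(F)F)[C@H:2]1C`

`CC(C)/[CH:9]=[S+:4]/[O-:7].C/[CH:2]=[CH:6]/OC(F)(F)F>>CC(C)[C@@H:9]1[S:4][O:7][C@@H:6](OC(F)(F)F)[C@@H:2]1C`

As drawn, from left to right, either reaction is a 1,3-dipolar cycloaddition of a sulfine (a thiocarbonyl oxide) to an alkene.

The single change between the two structures sits on C6 of the alkene: the trifluoromethyl member carries a trifluoromethyl group there, bound through its carbon, and the trifluoromethoxy member carries a trifluoromethoxy group, bound through its oxygen. The rest of the two drawings is the same. The sulfine in both members has a carbon, C9, that bears an isopropyl group and a hydrogen and is double-bonded to S4. S4 carries a formal positive charge and is bonded to O7, which carries a formal negative charge. The alkene has its double bond between C2 and C6, and C2 bears a methyl group and a hydrogen. Two bonds form in each reaction, C9-C2 and O7-C6, and no bond breaks as drawn. C9-S4 drops to a single bond, as does C2-C6. C6, which holds the changed group, is itself an atom that gains a bond. Each product is a neutral five-membered ring of C9, S4, O7, C6 and C2. In it C9 keeps the isopropyl group and C2 the methyl group, while C6 holds the trifluoromethyl group in the trifluoromethyl member's product and the trifluoromethoxy group in the trifluoromethoxy member's.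

The numbers compared are electronic energies in the gas phase; the two barriers have one kind of zero: the separated molecules; no lower barrier is named where the two lie within 1.0 kcal/mol; the energies at both levels rest on the geometries optimised at B3LYP-D3(BJ)/def2-SVP. At B3LYP/def2-SVP, the trifluoromethyl member has a barrier of 20.3 kcal/mol and the trifluoromethoxy member one of 18.1 kcal/mol; the gap is 2.2 kcal/mol, and the lower barrier is the trifluoromethoxy member's. For the trifluoromethyl member the barrier at B3LYP-D3(BJ)/def2-SVP is 9.6 kcal/mol, for the trifluoromethoxy member it is 7.5 kcal/mol: the two lie 2.1 kcal/mol apart, and the trifluoromethoxy member has the lower barrier. The change from B3LYP/def2-SVP to B3LYP-D3(BJ)/def2-SVP moves the trifluoromethyl member's barrier by -10.7 kcal/mol and the trifluoromethoxy member's by -10.6 kcal/mol; taken as the trifluoromethoxy member's barrier less the trifluoromethyl member's, the gap is -2.2 kcal/mol at B3LYP/def2-SVP and -2.1 kcal/mol at B3LYP-D3(BJ)/def2-SVP, a move of 0.1 kcal/mol. Taking the counted pairs of the class together, 436 pairs of 356 reactions, a single barrier moves by a median of 10.2 kcal/mol, the gap of a pair by a median of 0.6 kcal/mol, signs left aside; eight of ten gaps keep within 1.1 kcal/mol; 280 of the pairs have a gap that is called at B3LYP/def2-SVP: at B3LYP-D3(BJ)/def2-SVP the order is kept in 250 of these, turned round in none and too close to call in 30; this pair is one of those counted. When a further pair of the class is taken up, carry the gap over from B3LYP/def2-SVP to B3LYP-D3(BJ)/def2-SVP unchanged and allow 1.1 kcal/mol, which covers eight cases of ten; the barriers themselves move at least twice as far: 10.2 kcal/mol in the median against 0.6 kcal/mol; what is counted is how the change of level carries through a pair, not the error of either level. The gap of this pair moves by 0.1 kcal/mol, which lies within the 1.1 kcal/mol of eight in ten; the pair's order holds: the trifluoromethoxy member has the lower barrier at B3LYP/def2-SVP and at B3LYP-D3(BJ)/def2-SVP.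

How often such an estimate holds was counted on some computed cases of the class; for further cases it may hold less often.

A basis as small as def2-SVP describes oxidised sulfur poorly. B3LYP-D3(BJ)/def2-SVP puts the barriers too low: on the same geometries ωB97M-V/def2-TZVP gives 21.7 kcal/mol for the trifluoromethyl member and 19.1 kcal/mol for the trifluoromethoxy member.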